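`C[Se@@:2]([CH2:6][C:9](c1ccc(F)cc1)=[CH2:5])=[O:1]`

The reactant is an allylic selenoxide with an aryl group on its alkene. As drawn, selenium, Se2, carries a methyl group, the oxygen O1 and the methylene carbon C6. C6 is joined to C9, and C9 bears a phenyl ring with fluorine at the para position. C9 is also doubly bonded to the terminal methylene carbon C5. The reaction as drawn is `C[Se@@:2]([CH2:6][C:9](c1ccc(F)cc1)=[CH2:5])=[O:1]>>C[Se:2][O:1][CH2:5][C:9](c1ccc(F)cc1)=[CH2:6]`. As drawn, from left to right, this step is a [2,3]-sigmatropic rearrangement of an allylic sulfoxide or selenoxide (the Mislow-Evans type).

Reading the two sides against each other, one bond forms and one breaks: C5-O1 is the new bond, and C6-Se2 is lost. In the drawing C9-C6 rises to a double bond, C5-C9 drops to a single bond and Se2-O1 drops to a single bond. Selenium starts with its bond to oxygen drawn double and ends with two single bonds, one to oxygen and one to the methyl group. The alkene changes place: C5, the terminal carbon of the reactant, becomes the carbon that bears oxygen, and C6 becomes the terminal methylene carbon. At the transition state the reacting atoms O1, Se2, C6, C9 and C5 form a ring of five atoms. As drawn, the aryl ring stays as it is on both sides.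

What the structures leave open is the path itself. Here barriers are counted from the minimum at the reactant end of the path; unless something else is named they are given in electronic energy, in the gas phase, at B3LYP-D3(BJ)/def2-SVP. Throughout, by bond order is meant the Wiberg bond order in the IAO basis. The path has a single stage.

The atoms to look at are C5 and O1 on one side, C6 and Se2 on the other. Along the path, 24% into the stretch of the path in which the bonds change, the electronic energy at B3LYP-D3(BJ)/def2-SVP in the gas phase stands at 5.6 kcal/mol above the minimum at the reactant end of the path; C5-O1 is 2.36 Å long (bond order 0.16), C6-Se2 is 2.31 Å long (0.59).

Where does the transition state lie on this stretch? The transition state lies at 43% of the stretch of the path in which the bonds change.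

What share of their change in bond order have C5-O1 and C6-Se2 made on average at the transition state? The two forming and breaking bonds have made 38% of their change in bond order at the transition state, on average: by that measure (under 40% early, over 60% late) it is early; where it lies on the way, in per cent of the stretch, is another measure.

How high does the transition state stand on the way from the reactant? The calculation finds a barrier in electronic energy above the minimum at the reactant end of the path at B3LYP-D3(BJ)/def2-SVP in the gas phase that comes to 7.7 kcal/mol. Beside it stands a barrier in electronic energy above the minimum at the reactant end of the path at ωB97M-V/def2-TZVP//B3LYP-D3(BJ)/def2-SVP in the gas phase that comes to 15.6 kcal/mol.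

The bonds to read on the far side are again C5-O1 and C6-Se2. In the computed path, 49% into the stretch of the path in which the bonds change, the electronic energy at B3LYP-D3(BJ)/def2-SVP in the gas phase stands at 7.5 kcal/mol above the minimum at the reactant end of the path; C5-O1 is 2.04 Å long (bond order 0.40), C6-Se2 is 2.53 Å long (0.38).

At 49% of that stretch the path is not yet at its end: the energy there lies 27.3 kcal/mol above the minimum at the product end of the path. The calculation gives a reaction energy in electronic energy between the minima at the two ends of the path at B3LYP-D3(BJ)/def2-SVP in the gas phase that comes to -19.8 kcal/mol.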